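`C[C@@:3]1(c2ccncc2)[CH2:2][CH:7]=[N:9]1>>C/[C:3](c1ccncc1)=[N:9]\[CH:7]=[CH2:2]`

`C[C@@:3]1(C2CCC2)[CH2:2][CH:7]=[N:9]1>>C/[C:3](C1CCC1)=[N:9]\[CH:7]=[CH2:2]`

As drawn, from left to right, either reaction is a four-electron ring opening of a 1-azetine.

The single change between the two structures is the group on C3: a 4-pyridyl ring in the 4-pyridyl member, a cyclobutyl ring in the cyclobutyl member. Each reactant is a four-membered ring of three carbon atoms and one nitrogen atom, with one carbon-nitrogen double bond inside it. Going round the ring, C3 is joined to C2, C2 to C7, C7 to N9 by the double bond, and N9 back to C3. C2 is a methylene carbon, C7 bears one hydrogen, and C3 also carries a methyl group in both members. In both reactions C2-C3 breaks, which opens the ring. In the same step C7-N9 drops to a single bond, C2-C7 rises to a double bond and N9-C3 rises to a double bond. No bond forms between atoms that were apart. The varied group stands directly on C3, an atom that loses its bond to C2 and keeps the methyl group. Each product is an open chain: C7 and C2 make a vinyl group on N9, and C3 is an imine carbon bearing the methyl group and the varied group.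

The two barriers have one kind of zero: the reactant at its lowest located minimum; every barrier below is an electronic energy in the gas phase; a gap is called only where it is larger than 1.0 kcal/mol; no structure is optimised anew for either level: the geometries are those of B3LYP-D3(BJ)/def2-SVP.

At B3LYP-D3(BJ)/def2-SVP one finds a barrier of 31.6 kcal/mol for the 4-pyridyl member and of 34.0 kcal/mol for the cyclobutyl member; the 4-pyridyl member's is the lower by 2.4 kcal/mol.

For the 4-pyridyl member the barrier at B3LYP-D3(BJ)/def2-TZVP is 30.3 kcal/mol, for the cyclobutyl member it is 32.3 kcal/mol: the two lie 2.0 kcal/mol apart, and the 4-pyridyl member has the lower barrier.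

Set against B3LYP-D3(BJ)/def2-SVP, B3LYP-D3(BJ)/def2-TZVP moves the 4-pyridyl member's barrier by -1.3 kcal/mol and the cyclobutyl member's by -1.7 kcal/mol; the cyclobutyl member's barrier less the 4-pyridyl member's makes a gap of +2.4 kcal/mol before the change and of +2.0 kcal/mol after, a move of 0.4 kcal/mol.

Taking the counted pairs of the class together, 399 pairs of 336 reactions, a single barrier moves by a median of 1.3 kcal/mol, the gap of a pair by a median of 0.3 kcal/mol, signs left aside; eight of ten gaps keep within 1.0 kcal/mol; among the 266 pairs with a called gap at B3LYP-D3(BJ)/def2-SVP the order is the same at B3LYP-D3(BJ)/def2-TZVP for 243, the other way round for none and too close to call for 23; the count holds this pair too.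

Turning to a further pair of the class, the gap at B3LYP-D3(BJ)/def2-TZVP is estimated as the gap at B3LYP-D3(BJ)/def2-SVP, plus or minus 1.0 kcal/mol in eight cases of ten; a single barrier is another matter: its median move, 1.3 kcal/mol, is at least twice the gap's, 0.3 kcal/mol; these numbers are on the change of level alone, not on how true either level is.

With 0.4 kcal/mol, the move of this pair's gap lies within the 1.0 kcal/mol that eight of ten keep; the order of the two holds, with the 4-pyridyl member the lower at B3LYP-D3(BJ)/def2-SVP as at B3LYP-D3(BJ)/def2-TZVP.

How often such an estimate holds was counted on some computed cases of the class; for further cases it may hold less often.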